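`c1csc([C:3]#[CH:9])c1.C[S:5][OH:4]`

Two bonds have to be made, C9-H4 and C3-S5, and one has to be broken, O4-H4, in the reaction `c1csc([C:3]#[CH:9])c1.C[S:5][OH:4]>>C[S@:5]([C:3](c1cccs1)=[CH2:9])=[O:4]`. On the left stand two molecules. In `[CH:9]#[C:3]c1cccs1` the ring has five atoms, one of them sulfur, and a ring carbon carries C3, which is joined by a triple bond to C9, the carbon at the open end with its own hydrogen. In `C[S:5][OH:4]` S5 carries a methyl group and O4, and O4 carries H4. On the right, the former H4 is bonded to C9 and C3 is bonded to S5, while S5 keeps its methyl group and its link to O4. C9-C3 is drawn triple on the left and double on the right, and it stays in place as a carbon-carbon bond; S5-O4 is drawn single on the left and double on the right. So a single molecule comes out of the two, with C3 carrying both the ring and S5, and C9 a methylene end.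

The step drawn here, read from left to right, is a syn addition of a sulfenic acid to an alkyne over five centres, giving the vinyl sulfoxide.

Energies and bond orders along this path need a common footing. The level is B3LYP-D3(BJ)/def2-SVP in the gas phase, the energies are given in electronic energy and a barrier is counted from the complex of the two partners, unless something else is named. Bond orders are Wiberg bond orders in the IAO basis and charges are IAO charges.

The pairs of atoms to watch are C9 with the former H4, C3 with S5, and O4 with H4. 4% of the way along the stretch of the path in which the bonds change, the electronic energy at B3LYP-D3(BJ)/def2-SVP in the gas phase lies 6.8 kcal/mol above the complex of the two partners; C9-H4 measures 1.91 Å (bond order 0.07), C3-S5 measures 2.83 Å (0.06), O4-H4 measures 0.99 Å (0.80).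

Where on the path does the transition state lie? 52% of the stretch of the path in which the bonds change lies before the transition state.

How far have the bond changes come at that point? Judged by how far the bond changes have come at the transition state, 38% on average (under 40% early, over 60% late), the transition state is early; the per cent of the stretch says where it lies on the way, which is another measure.

How high does the transition state stand? The calculation finds a barrier that comes to 14.9 kcal/mol above the complex of the two partners, in electronic energy at B3LYP-D3(BJ)/def2-SVP in the gas phase. Next to it stands a barrier that comes to 18.7 kcal/mol above the complex of the two partners, in electronic energy at ωB97M-V/def2-TZVP//B3LYP-D3(BJ)/def2-SVP in the gas phase.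

Do O4-H4 and C9-H4 change together or one after the other? Along the path O4-H4 and C9-H4 change together. In figures, O4-H4 has made half of its change by 56% of the stretch of the path in which the bonds change, and C9-H4 has made half of its change by 56% of that stretch.

And how does C3-S5 run, the new bond between carbon and sulfur? C3-S5 has made half of its change by 55% of that stretch. At the transition state itself, O4-H4 and C9-H4 are about equally far along at the transition state. The path runs in one stage.

Back to the same three pairs, C9 with H4, C3 with S5 and O4 with H4, at the transition state. 52% of the way along the stretch of the path in which the bonds change, the electronic energy at B3LYP-D3(BJ)/def2-SVP in the gas phase lies 14.9 kcal/mol above the complex of the two partners; C9-H4 measures 1.47 Å (bond order 0.34), C3-S5 measures 2.39 Å (0.36), O4-H4 measures 1.14 Å (0.54).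

The path goes on beyond the point at 52% of that stretch: the energy there is still 33.2 kcal/mol above the minimum at the product end of the path. The calculation gives a -18.3 kcal/mol reaction energy between the minima at the two ends of the path, in electronic energy at B3LYP-D3(BJ)/def2-SVP in the gas phase. The def2-SVP basis is too small for the bonds of oxidised sulfur. This step's reaction energy is better taken from ωB97M-V/def2-TZVP, which on the same geometries gives -25.5 kcal/mol.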